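`[O:7]=[CH2:4].N[NH:2][CH2:1]O`

You have to make two bonds, C4-H1 and O7-H2, and break two, H1-C1 and H2-N2, and here is the reaction that asks for it: `[O:7]=[CH2:4].N[NH:2][CH2:1]O>>[OH:7][CH3:4].N/[N:2]=[CH:1]/O`. The class of this step gathers steps that start from two molecules, drawn from a public data set and recomputed alike, in each of which, as here, a carbon-hydrogen bond forms, a hydrogen-oxygen bond forms, a carbon-hydrogen bond breaks, a hydrogen-nitrogen bond breaks, a carbon-nitrogen single bond becomes a double bond and a carbon-oxygen double bond becomes a single bond. Of a structure only the changing bonds, and which of them have an atom in common, decide on membership; 9 non-hydrogen atoms is the largest member's size.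

What are the two molecules? One is formaldehyde: C4 bears two hydrogens and a double bond to O7. The other is a substituted hydrazine, where N2 carries H2, an amino group and C1, while C1 carries H1, another hydrogen and a hydroxyl group. Where does each hydrogen go? H1-C1 breaks and C4-H1 forms, so H1 passes from carbon to carbon. H2-N2 breaks and O7-H2 forms, so H2 passes from nitrogen to oxygen. At the saddle point the reacting atoms form a ring of six atoms. And what is new in the products? C4-O7 drops to a single bond, which gives methanol, with the former H2 on O7 and three hydrogens on C4. C1-N2 rises to a double bond, and now C1 bears one hydrogen and the hydroxyl group, N2 the amino group.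

Barriers from the separated molecules, in electronic energy, in the gas phase, on geometries optimised at B3LYP-D3(BJ)/def2-SVP. The barrier of this step: 18.9 kcal/mol at B3LYP-D3(BJ)/def2-SVP; 28.3 kcal/mol at ωB97M-V/def2-TZVP; the move, +9.4 kcal/mol. The class's own record, 47 steps computed alike: a median move of +9.7 kcal/mol, eight of ten from +8.6 kcal/mol to +10.5 kcal/mol: this step lies inside that span. The barrier at ωB97M-V/def2-TZVP of a next step computed alike is estimated by its barrier at B3LYP-D3(BJ)/def2-SVP with the class's median added, give or take 1.1 kcal/mol: of the steps counted, eight of ten or more bear that out. Taken as it is, this step's barrier at B3LYP-D3(BJ)/def2-SVP misses the one at ωB97M-V/def2-TZVP by 9.4 kcal/mol; the sum with the median, 28.6 kcal/mol, is 0.3 kcal/mol off, within the allowance. This step is itself among the 47 steps counted.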